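Look at `Cc1ccc(/[N:6]=[CH:7]/[C:2](C)=[N+:3]=[N-:4])cc1>>Cc1ccc(-[n:6]2[cH:7][c:2](C)[n:3][n:4]2)cc1` and start with what sits on the reacting atoms. As drawn, from left to right, this step is a ring closure of an alpha-diazoimine to a 1,2,3-triazole. What is the molecule on the left? It is an imine: a para-methylphenyl ring stands on the imine nitrogen N6, and a hydrogen stands on the imine carbon C7. A methyl group stands on C2, the diazo carbon, which is joined to C7. The diazo unit runs on from C2 through N3 to the terminal nitrogen N4, with a formal plus charge on N3 and a formal minus charge on N4. And the molecule on the right? It is a neutral triazole with the same atoms as the molecule on the left. Its ring has five members. Which bond is new? N6-N4 forms, joining the imine nitrogen to the terminal nitrogen of the diazo unit, and this closes the ring. Which bond is gone? None is lost as drawn. What else changes in the drawing? N6-C7 and C2-N3 drop to single bonds, and C7-C2 rises to a double bond.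

For both reaction energies the reactant side's energy is taken off the product side's: a difference between the minima at the two ends of the path; in this class one molecule becomes another; energies, geometries and harmonic frequencies alike come from B3LYP-D3(BJ)/def2-SVP, gas phase. The electronic reaction energy of this step, -21.5 kcal/mol, becomes -19.4 kcal/mol with zero-point energy: the correction amounts to +2.1 kcal/mol. Zero-point energy is what vibrations hold even at absolute zero; no molecule is gained or lost here, so the correction reflects stiffer or softer vibrations, not more or fewer of them. Across all classes, over 550 computed steps in which one molecule becomes another (none larger than 23 non-hydrogen atoms), the correction has a median of +0.3 kcal/mol, and four in five lie between -1.0 kcal/mol and +2.1 kcal/mol; a step of an unknown class can go by its electronic reaction energy alone, give or take 1.8 kcal/mol. +2.0 kcal/mol is the median correction of 38 counted steps of this one class; four in five of them lie from +2.0 kcal/mol to +2.2 kcal/mol; the step told here stands inside that range. With the class known, add 2.0 kcal/mol to a further step's electronic reaction energy to get the one with zero-point energy, with a margin of 0.2 kcal/mol, as far as that range reaches from the median; the two margins come from how far the corrections scatter; the error of the level itself is in neither. Worked on this step, the rule by the count of molecules keeps -21.5 kcal/mol; computed: -19.4 kcal/mol; 2.1 kcal/mol apart, outside the count's margin of 1.8 kcal/mol. With the class's median instead, -21.5 kcal/mol plus 2.0 kcal/mol makes -19.5 kcal/mol, 0.1 kcal/mol away from the computed -19.4 kcal/mol, inside the class's margin of 0.2 kcal/mol; here the class's rule comes nearer.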